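The forecaster's first thought went to the two sides of the drawn step: `N#C[C:8]#[N+:2][O-:7].COC(=O)C1=CC(=O)[CH:6]=[CH:9]C1=O>>COC(=O)C1=CC(=O)[C@H:6]2[O:7][N:2]=[C:8](C#N)[C@H:9]2C1=O`. As drawn, from left to right, this step is a 1,3-dipolar cycloaddition of a nitrile oxide to an alkene. Partner A is `N#C[C:8]#[N+:2][O-:7]`, which bears N2, O7 and C8, and partner B is `COC(=O)C1=CC(=O)[CH:6]=[CH:9]C1=O`, which bears C6 and C9.

What do the structures themselves say? Two new bonds must form, C8-C9 and O7-C6. C6 and C9 are the two ends of a ring double bond, each carries one hydrogen, and each sits next to a ring carbonyl group. C9-C6 drops to a single bond in the product. The cyano group stands on C8. The ester group stands on a carbon of the other ring double bond. The product holds a new ring of five atoms fused to the old ring of six. That new ring runs through C6, O7, N2, C8 and C9.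

What did the forecaster make of these groups? The forecaster reasoned that the two carbonyl groups and the ester group would make the reacting double bond strongly electron-poor. The forecaster reasoned that the cyano group would make partner A electron-poor as well. The forecaster expected the main interaction to run from the filled orbital of partner A to the empty orbital of partner B.

Which distances did that lead to? The forecaster thought that this interaction would favour the carbon-carbon bond. The forecaster expected the C8-C9 distance at the transition state to be distinctly shorter than the O7-C6 distance.

What look of the transition state came from this? The forecaster expected a strongly exothermic step because part of a double bond and part of a triple bond would be traded for two new single bonds and a stable ring. The forecaster reasoned that such a step should have a transition state resembling the reactants. Both forming bonds should still be long at that point. The forecaster concluded that the transition state would be early.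

And the height of the barrier? The forecaster expected a barrier lower than that of an unactivated alkene because of the activated ring double bond.

Now the calculation, and what kind of path links the two sides? The path runs in one stage. The saddle point on that path carries a single imaginary frequency of 394i cm-1.

Energies come next, and the level is ωB97M-V/def2-TZVP//B3LYP-D3(BJ)/def2-SVP in the gas phase, the energies are given in electronic energy and a barrier is counted from the separated molecules, unless something else is named. Overall the calculation arrives at a reaction energy that comes to -42.0 kcal/mol in electronic energy between the separate, relaxed molecules of the two sides at ωB97M-V/def2-TZVP//B3LYP-D3(BJ)/def2-SVP in the gas phase.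

How high is the climb? On the geometries optimised at B3LYP-D3(BJ)/def2-SVP, the saddle point's and those of the minima on both sides, the barrier in electronic energy above the separated molecules in the gas phase comes to 8.5 kcal/mol at B3LYP-D3(BJ)/def2-SVP, 6.8 kcal/mol at B3LYP-D3(BJ)/6-31G(d), 12.1 kcal/mol at M06-2X/6-31G(d), 15.8 kcal/mol at M06-2X/def2-TZVP and 11.8 kcal/mol at ωB97M-V/def2-TZVP. The blind forecast of 11.0 kcal/mol for the barrier in electronic energy above the separated molecules at ωB97M-V/def2-TZVP//B3LYP-D3(BJ)/def2-SVP in the gas phase turned out 0.8 kcal/mol too low, which counts as a hit.

How do the two partners share the cost of reaching the saddle point? The electronic distortion energy of partner A at B3LYP-D3(BJ)/def2-SVP in the gas phase, 19.9 kcal/mol, is larger than that of partner B, 4.3 kcal/mol. Next comes an electronic interaction energy of -15.6 kcal/mol between the two distorted partners at the transition state at B3LYP-D3(BJ)/def2-SVP in the gas phase.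

Which pair of frontier orbitals stands closer? The gap from the HOMO of partner A to the LUMO of partner B at B3LYP-D3(BJ)/def2-SVP, 4.5 eV, is smaller than the gap from the HOMO of partner B to the LUMO of partner A at B3LYP-D3(BJ)/def2-SVP, 5.2 eV.

What do the forming bonds measure at the saddle point? The optimised structure has C8-C9 at 2.17 Å at the transition state. The forecast of 2.15 Å for C8-C9 turned out 0.02 Å too short, which counts as a hit. On the oxygen side the same structure shows O7-C6 at 2.32 Å. The forecast of 2.35 Å for O7-C6 turned out 0.03 Å too long, which counts as a hit. The ring of the product has C8-C9 at 1.52 Å at the product end of the path and O7-C6 at 1.47 Å.

The electrons remain, and for them by bond order is meant the Wiberg bond order in the IAO basis, by charge the IAO charge, at B3LYP-D3(BJ)/def2-SVP. The calculation assigns a net charge of -0.01 e on partner A at the transition state and a net charge of 0.01 e on partner B at the transition state.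

How far have the bonds come at the saddle point? The optimised structure has a bond order of 0.30 for C8-C9 at the transition state and a bond order of 0.21 for O7-C6. Around them stand a bond order of 1.97 for C8-N2, a bond order of 1.53 for C9-C6 and a bond order of 1.48 for N2-O7. C8-C9 makes up 68% of the stretching of the two forming bonds in the imaginary mode, and O7-C6 makes up 32% of the stretching of the two forming bonds in the imaginary mode. C8-C9 has made 32% of its change in bond order at the transition state, and O7-C6 has made 24% of its change in bond order. On average the two forming bonds stand at 28% of their change in bond order. The blind forecast that the transition state would be early holds: the saddle point is early.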